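I start with what is drawn. The reactant is `[H]/N=C(/N=O)C(C)O`, with labels `[H]/N=[C:7](/[N:8]=[O:5])[CH:9](C)[OH:4]`. C9 carries a methyl group, a hydrogen and the hydroxyl group, whose oxygen is O4 and whose hydrogen is H4. C9 is joined to C7. C7 is doubly bonded to an unlabelled imine nitrogen and singly bonded to N8. N8 is doubly bonded to O5, the nitroso oxygen.

Next I count the chain. H4, O4, C9, C7, N8, O5. Six atoms, so a ring of six closes if H4 reaches O5.

The products are `C[CH:9]=[O:4]` and `N=[C:7]=[N:8][OH:5]`. I go through the bonds. O5-H4 forms. O4-H4 breaks. C9-C7 breaks. C9-O4 rises to a double bond. C7-N8 rises to a double bond. N8-O5 drops to a single bond. One molecule becomes two.

What would one expect from the structures alone? The forecaster pictured a retro-ene fragmentation through the six-membered ring. It reasoned that the nitroso oxygen should accept the hydrogen readily, and that the neighbouring nitrogen could pass the incoming electron density on through the conjugated imine. The forecaster held that the cumulated product fragment would be stabilised, that the hydroxyl hydrogen should be somewhat acidic, and that the methyl group would help the developing carbonyl a little. The forecaster concluded that the barrier should come out below that of an all-carbon retro-ene step. On the sequence, the forecaster expected the hydrogen transfer to run ahead, with the carbon-carbon cleavage expected to finish afterwards. The forecaster judged that the transition state should sit near the middle of the path, since bond making and bond breaking would both be under way with the fragments not yet apart. It expected a single transition state and no plateau on the way.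

Now I walk the path. I need conventions before any number. For the energies: energies are given in electronic energy at B3LYP-D3(BJ)/def2-SVP in the gas phase, unless something else is named, and a barrier is counted from the minimum at the reactant end of the path. For the bonds: bond orders are Wiberg bond orders in the IAO basis.

I begin at the reactant end and look at where H4 stands between its two oxygens, and at the carbon-carbon link. The calculation gives this starting position: 1% into the stretch of the path in which the bonds change, the electronic energy at B3LYP-D3(BJ)/def2-SVP in the gas phase stands at 5.8 kcal/mol above the minimum at the reactant end of the path; O5-H4 is 1.75 Å long (bond order 0.09), O4-H4 is 0.97 Å long (0.78), C9-C7 is 1.55 Å long (0.93).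

How high is the top? The calculation puts a barrier of 28.7 kcal/mol in electronic energy above the minimum at the reactant end of the path at B3LYP-D3(BJ)/def2-SVP in the gas phase. The second level, on the same geometry, gives a barrier of 38.9 kcal/mol in electronic energy above the minimum at the reactant end of the path at ωB97M-V/def2-TZVP//B3LYP-D3(BJ)/def2-SVP in the gas phase. On the height, the blind forecast of 30.0 kcal/mol for the barrier in electronic energy above the minimum at the reactant end of the path at B3LYP-D3(BJ)/def2-SVP in the gas phase came out 1.3 kcal/mol too high, which counts as a hit.

Where on the path does the top lie? According to the calculation, the transition state lies at 52% of the stretch of the path in which the bonds change. On that position, the blind forecast that the transition state would be central holds: judged by how far the bond changes have come, the transition state is central.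

What of the sequence of the bonds? For the carbon-carbon bond the calculation says that C9-C7 is half changed at 44% of the stretch of the path in which the bonds change. For the hydrogen's new bond it says that O5-H4 is half changed at 58% of that stretch. On the sequence: the blind forecast that O5-H4 would change before C9-C7 along the path has the numbers leaning against it: they put C9-C7 ahead, though not by enough on every measure for a firm call.

I move on to the product end. I look again at the same three bonds, and at which oxygen holds H4 there. By the calculation, 99% into the stretch of the path in which the bonds change, the electronic energy at B3LYP-D3(BJ)/def2-SVP in the gas phase stands at 6.7 kcal/mol above the minimum at the reactant end of the path; O5-H4 is 0.99 Å long (bond order 0.73), O4-H4 is 1.59 Å long (0.14), C9-C7 is 2.56 Å long (0.04).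

One question is left, the number of stages along the way. On that, the blind forecast that the path would run in one stage holds: along the path the bonds change in one stage.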